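`CC(C)(C)O/[C:10]([CH:2]=[CH2:3])=[CH:4]/[CH:11]=[CH:6]\[CH3:9]>>CC(C)(C)O[C:10](=[CH:2]/[CH3:3])/[CH:4]=[CH:11]\[CH:6]=[CH2:9]`

`CO/[C:10]([CH:2]=[CH2:3])=[CH:4]/[CH:11]=[CH:6]\[CH3:9]>>CO[C:10](=[CH:2]/[CH3:3])/[CH:4]=[CH:11]\[CH:6]=[CH2:9]`

Read from left to right, both reactions drawn here are of one class: each is a [1,7]-sigmatropic hydrogen shift.

The carbon chain is the same in the tert-butoxy member and the methoxy member: seven carbons in a row, C3, C2, C10, C4, C11, C6 and C9, with no ring anywhere. Each starting molecule is an open-chain triene, with a methylene end at C3, a methyl end at C9, and double bonds joining C3 to C2, C10 to C4 and C11 to C6. The same change happens in both reactions. H9 moves from one end of the chain to the other: the H9-C9 bond breaks and the H9-C3 bond forms. Along the chain, C2-C3, C4-C10 and C6-C11 each drop to a single bond, while C10-C2, C11-C4 and C9-C6 each rise to a double bond. The one group changed is the one on C10, tert-butoxy in the tert-butoxy member and methoxy in the methoxy member, attached through oxygen in each. C10 is two bonds from C3 and four bonds from C9, and it keeps its oxygen while its double bond changes partner from C4 to C2. Each product is again an open-chain triene, now with a methyl end at C3 and a methylene end at C9.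

No structure is optimised anew for the other kind of energy: geometries and harmonic frequencies are those of B3LYP-D3(BJ)/def2-SVP; all barriers here come from one level, B3LYP-D3(BJ)/def2-SVP, in the gas phase; the two barriers have the same kind of zero: the reactant at its lowest located minimum; at 1.0 kcal/mol or less a gap counts as too close to call; zero-point-corrected means that the zero-point energy of the harmonic vibrations is added to the electronic energy. In electronic energy one finds a barrier of 22.9 kcal/mol for the tert-butoxy member and of 25.4 kcal/mol for the methoxy member; the tert-butoxy member's is the lower by 2.5 kcal/mol. For the tert-butoxy member the barrier in the zero-point-corrected energy is 20.6 kcal/mol, for the methoxy member it is 22.9 kcal/mol, a gap of 2.3 kcal/mol with the tert-butoxy member as the lower. Going from electronic energy to the zero-point-corrected energy, the barrier of the tert-butoxy member moves by -2.3 kcal/mol, that of the methoxy member by -2.5 kcal/mol; with its sign, as the methoxy member's barrier less the tert-butoxy member's, the gap reads +2.5 kcal/mol and then +2.3 kcal/mol: a move of 0.2 kcal/mol. Among 164 counted pairs that 66 reactions of the class form, the median size of a barrier's move is 2.6 kcal/mol, that of a gap's move 0.1 kcal/mol; 0.2 kcal/mol or less is the move of eight gaps in ten; where the gap is called in electronic energy, in 102 pairs, the order holds in the zero-point-corrected energy in 97, turns in none and is too close to call in 5; this pair is among those counted. Turning to a further pair of the class, the gap in the zero-point-corrected energy is estimated as the gap in electronic energy, plus or minus 0.2 kcal/mol in eight cases of ten; the barriers themselves move at least twice as far: 2.6 kcal/mol in the median against 0.1 kcal/mol; how true the harmonic treatment is lies outside these numbers. This pair's own move of the gap, 0.2 kcal/mol, lies within the 0.2 kcal/mol that covers eight cases of ten; and the order stands: the lower barrier is the tert-butoxy member's in electronic energy and in the zero-point-corrected energy.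

How often such an estimate holds was counted on some computed cases of the class; for further cases it may hold less often.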